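In `C1CO[B:1]([CH2:6][CH:9]=[CH2:7])O1.c1csc([CH:3]=[O:8])c1>>c1csc([C@H:3]([CH2:7][CH:9]=[CH2:6])[O:8][B:1]2OCCO2)c1`, boron B1 carries two oxygens of a five-membered ring and the methylene carbon C6, and the carbonyl carbon C3 carries a hydrogen and a thiophene ring, bonded through the ring carbon next to sulfur. The step drawn here, read from left to right, is an allylboration of an aldehyde. The left side holds two molecules. One, `[CH2:7]=[CH:9][CH2:6][B:1]1OCCO1`, is a cyclic boronic ester: its ring consists of B1, two oxygens and two methylene carbons, and the allyl chain on B1 runs from C6 through C9 to the terminal methylene carbon C7, with a double bond between C9 and C7. The other, `[O:8]=[CH:3]c1cccs1`, is an aldehyde with a double bond between C3 and O8. The right side holds one molecule, `[CH2:6]=[CH:9][CH2:7][C@H:3]([O:8][B:1]1OCCO1)c1cccs1`, a cyclic borate ester in which B1 carries three oxygens: O8 and the two of the five-membered ring. Two bonds are new, C7-C3 and B1-O8, and C6-B1 is lost. C7-C9 drops to a single bond, C9-C6 rises to a double bond, and O8-C3 drops to a single bond. The allyl chain therefore stands on C3 through C7, and C6 is its terminal methylene carbon. C3 is drawn as a stereocentre with one configuration, bearing a hydrogen, the thiophene ring, O8 and C7. The energies are electronic, in the gas phase; the geometries come from B3LYP-D3(BJ)/def2-SVP and stay the same at both levels; a reaction energy is the difference between the separate, relaxed molecules of the two sides. This step's reaction energy reads -37.6 kcal/mol at B3LYP-D3(BJ)/def2-SVP and -32.0 kcal/mol at B3LYP-D3(BJ)/def2-TZVP: the reaction energy shifts by +5.6 kcal/mol. For this class (98 counted steps), the shift has its median at +6.1 kcal/mol; +5.1 kcal/mol to +6.9 kcal/mol holds eight of ten; this step, one of those counted, lies inside that span. As to a further step of the class, add 6.1 kcal/mol to the value at B3LYP-D3(BJ)/def2-SVP, and the result estimates that step's reaction energy at B3LYP-D3(BJ)/def2-TZVP, with a margin of 1.0 kcal/mol (how far that span reaches from its median); the margin is on the shift between the two levels alone, not on how accurate either level is. Worked on this step, -37.6 kcal/mol plus 6.1 kcal/mol makes -31.5 kcal/mol; at B3LYP-D3(BJ)/def2-TZVP the calculation gives -32.0 kcal/mol, 0.5 kcal/mol away, inside the margin.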